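`N[CH:8]([C:6](=O)O)[CH:1]1C[C:2]1=O`

In step 1 C6-C2 forms and C6-C8 and C2-C1 break. What this leaves behind can be read off the two drawings. The starting molecule is `NC(C(=O)O)C1CC1=O`, with labels `N[CH:8]([C:6](=O)O)[CH:1]1[C:2](=[O:9])[CH2:3]1`. Its three-membered ring consists of C1, C2 and C3. C2 is the carbonyl carbon and bears O9, C3 is a methylene group, and C1 bears a hydrogen and the side chain. The side chain begins at C8, which bears an amino group, a hydrogen and the carboxyl carbon C6. C6-C8 breaks, which detaches the carboxyl group from the carbon that bears the amino group. C2-C1 breaks, which opens the three-membered ring between the carbonyl carbon and the substituted ring carbon. C6-C2 forms, which attaches the carboxyl group to the former ring carbonyl. C8 and C1 each give up one carbon substituent, and C8-C1 rises to a double bond. The hydrogen counts are alike in the two drawings: C8 and C1 bear one hydrogen each, C3 bears two.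

The product is `N/C=C\CC(=O)C(=O)O`, with labels `N/[CH:8]=[CH:1]\[CH2:3][C:2](=[O:9])[C:6](=O)O`, an open chain. Read from the nitrogen, it has the amino group on C8, the double bond between C8 and C1, the methylene carbon C3, the ketone carbon C2 with O9, and the carboxyl carbon C6. The two carbonyl carbons C2 and C6 are direct neighbours in this molecule.

The reacting atoms C6, C8, C1 and C2 form a ring of four atoms at the saddle point. How far apart are the atoms of the three bonds in that picture? The optimised geometry has lengths of 2.23 Å for C6-C8 and 1.54 Å for C2-C1 and 2.02 Å for C6-C2 at the saddle point of step 1. Which bond orders go with these distances? For what comes next, bond orders are Wiberg bond orders in the IAO basis and charges are IAO charges, at B3LYP-D3(BJ)/def2-SVP on the data set's geometries. The calculation assigns a bond order of 0.28 for C6-C8 at the saddle point of step 1, a bond order of 0.38 for C6-C2 and a bond order of 0.80 for C2-C1. The bond between the two carbons that become the alkene comes out with a bond order of 1.07 for C8-C1.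

Labels run through the whole chain; which of several like atoms carries a label into the next step is our convention and no finding.

In step 2 C6-C8 forms and C6-C2 and C3-C2 break. In `N/[CH:8]=[CH:1]\[CH2:3][C:2](=[O:9])[C:6](=O)O` the ketone carbon C2 has three partners: the methylene carbon C3, the carboxyl carbon C6 and O9. C6-C2 breaks and C3-C2 breaks, and C2 keeps O9 alone. These two atoms make up carbon monoxide, `[C-]#[O+]`, with labels `[O+:9]#[C-:2]`, drawn with a triple bond, a formal negative charge on carbon and a formal positive charge on oxygen. C6-C8 forms, which places the carboxyl carbon on the carbon that bears the amino group. C8 has four single bonds in the product drawing, and C8-C1 drops to a single bond. C3, detached from C2, is a terminal methylene carbon, and C3-C1 rises to a double bond. The organic product is `C=CC(N)C(=O)O`, with labels `N[CH:8]([C:6](=O)O)[CH:1]=[CH2:3]`: C8 bears the amino group, a hydrogen, the carboxyl group and a vinyl group made of C1 and C3. Here too the hydrogen counts on C8, C1 and C3 are alike in the two drawings of the step.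

Five of the six atoms whose bonds change form a ring at the saddle point, namely C6, C8, C1, C3 and C2; O9 lies outside it. How are the three carbon-carbon contacts spaced there? The optimised structure has lengths of 1.94 Å for C6-C8 and 1.93 Å for C6-C2 and 2.04 Å for C3-C2 at the saddle point of step 2. The bond-order analysis finds a bond order of 0.46 for C6-C8, a bond order of 0.48 for C6-C2 and a bond order of 0.43 for C3-C2. The two bonds of the three-carbon unit C8, C1 and C3 carry a bond order of 1.29 for C8-C1 and a bond order of 1.43 for C3-C1. Outside the ring, the carbon-oxygen bond of the fragment that becomes carbon monoxide has a bond order of 2.23 for C2-O9.

From the first structure to the last, by the labels: C2-C1 and C3-C2 were there at the start and are not at the end; C6-C2 forms and breaks again on the way; C6-C8 breaks and forms again on the way.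

The first group of statements fixes what the energies are, whose they are and how the two entries are joined into one profile. The energies are electronic energies, without zero-point or thermal corrections; the level is B3LYP-D3/TZVP, the medium the gas phase; a barrier counts from the side before its step, each molecule optimised on its own. A trained classifier tied each saddle point to its reaction in the RGD1 data set, which reports no path followed from any of them at a DFT level; the energies, at B3LYP-D3/TZVP, are the set's own; bond orders and charges are ours, at B3LYP-D3(BJ)/def2-SVP on its geometries. The data set lists step 1 in the opposite direction: there the side told here as the reactant is listed as the product, and the barrier told here is counted from the data set's own energies of the saddle point and of that side. The data set computed each step by itself, as a separate entry. Laying them end to end is our doing: one entry's product is the next entry's reactant, and its energies in the two entries agree within 0.05 kcal/mol. Nothing in the numbers says that a molecule would take this road. Step by step, in kcal/mol from the starting molecule, a minus sign for below: barrier 53.2, saddle point 53.2, product -26.5; barrier 57.2, saddle point 30.7, products -15.0.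

The second group reads that profile: the barriers, the heights of single points and the closing level. Judged by electronic energy, step 2 is the slowest step of this chain: its barrier, 57.2 kcal/mol, is the largest, and it is also the largest rise to any later saddle point. The slowest step of this chain is not its highest point: step 2 has the largest barrier, and the highest point is the saddle point of step 1. The product of step 1 lies 26.5 kcal/mol below the starting molecule; step 2's barrier is 57.2 kcal/mol; so its saddle point lies 30.7 kcal/mol above the starting molecule. The saddle point of step 1, 53.2 kcal/mol above the starting molecule, is the highest point of this chain. This chain ends 15.0 kcal/mol below the starting molecule.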